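`C[O:4][CH2:2][C@@H:9](N)[CH:8](N)N`

Notes to self. The ring to watch has four atoms, C8, C9, O4 and C2, and every bond that changes in this step lies in it. The reaction as drawn is `C[O:4][CH2:2][C@@H:9](N)[CH:8](N)N>>C[O:4][C@@H:9](N)[CH2:2][CH:8](N)N`.

On the left stands `C[O:4][CH2:2][C@@H:9](N)[CH:8](N)N`: a methyl group on O4, O4 on C2, C2 on C9, C9 on C8. C9 carries one amino group and C8 carries two. On the right stands `C[O:4][C@@H:9](N)[CH2:2][CH:8](N)N`: here O4 is bonded to C9, and C8 is bonded to C2. Each amino group stays on its carbon, and C2 and C9 are bonded on both sides. So O4 and C8 swap places between C2 and C9. Two bonds form and two break: C8-C2 forms, C9-O4 forms, C8-C9 breaks, C2-O4 breaks.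

Three things to settle for this swap: the height of the path, the place of the transition state on it, and the sequence of the four bonds.

For the numbers below, energies are given in electronic energy at B3LYP-D3(BJ)/def2-SVP in the gas phase, unless something else is named, and a barrier is counted from the minimum at the reactant end of the path. Also, by bond order is meant the Wiberg bond order in the IAO basis.

Take C8-C9 and C2-O4, the pair that breaks, and read them beside C8-C2 and C9-O4: at 2% of the stretch of the path in which the bonds change the electronic energy at B3LYP-D3(BJ)/def2-SVP in the gas phase is 29.4 kcal/mol above the minimum at the reactant end of the path, with C8-C2 at 2.51 Å (bond order 0.01), C9-O4 at 2.52 Å (0.03), C8-C9 at 1.89 Å (0.79), C2-O4 at 1.44 Å (0.94).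

Where does the transition state lie? The transition state comes at 42% of the stretch of the path in which the bonds change. How high is it? The calculation gives a barrier of 89.5 kcal/mol in electronic energy above the minimum at the reactant end of the path at B3LYP-D3(BJ)/def2-SVP in the gas phase. Beside that stands a barrier of 97.1 kcal/mol in electronic energy above the minimum at the reactant end of the path at ωB97M-V/def2-TZVP//B3LYP-D3(BJ)/def2-SVP in the gas phase.

How far have C8-C2, C9-O4, C8-C9 and C2-O4 come there? The four forming and breaking bonds have made 50% of their change in bond order at the transition state, on average: by that measure (under 40% early, over 60% late) it is central; where it lies on the way, in per cent of the stretch, is another measure. Which of C8-C2 and C9-O4 has come further at that point? C8-C2 is further along than C9-O4 at the transition state. And C8-C9 against C2-O4? At the transition state, C8-C9 and C2-O4 are about equally far along.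

Do the four bonds change together or one after the other? Along the path C8-C9 changes before C8-C2, and along the path C2-O4 changes before C9-O4. For the two new bonds, along the path C9-O4 lags behind C8-C2.

At which point does each bond reach the middle of its change? C8-C9 is half changed at 27% of the stretch of the path in which the bonds change, and C2-O4 is half changed at 32% of that stretch. On the forming side, C8-C2 is half changed at 48% of that stretch, and C9-O4 is half changed at 71% of that stretch. Overall, the path has a single stage.

Now look at C8-C2 and C9-O4 again, the pair that forms: at 50% of the stretch of the path in which the bonds change the electronic energy at B3LYP-D3(BJ)/def2-SVP in the gas phase is 84.8 kcal/mol above the minimum at the reactant end of the path, with C8-C2 at 2.01 Å (bond order 0.55), C9-O4 at 2.40 Å (0.21), C8-C9 at 2.43 Å (0.10), C2-O4 at 2.19 Å (0.11).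

At 50% of that stretch the path is not yet at its end: the energy there lies 88.5 kcal/mol above the minimum at the product end of the path. The step has a reaction energy in electronic energy between the minima at the two ends of the path at B3LYP-D3(BJ)/def2-SVP in the gas phase that comes to -3.7 kcal/mol.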